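Let us put on the whiteboard what the forecaster could see, and what it could not. It had the two drawn structures, `C[C@@H](N)[N@@H+:4]([O-:2])[C:3](C)(C)C` and `CC(N)[NH:4][O:2][C:3](C)(C)C`, the list of bonds that change, and the question. It had no energy, no distance and no charge from any calculation.

What do the drawings themselves say? In the starting structure N4 bears a formal positive charge and O2 a formal negative charge, and these two atoms are bonded to each other. C3 is the central carbon of a tert-butyl group, with three methyl groups on it, and it is attached to N4. In the product both formal charges are gone and the tert-butyl group sits on oxygen. C3-N4 breaks. C3-O2 forms. N4 keeps its hydrogen and keeps the carbon that carries the amino group and a methyl group.

Now the reasoning. The forecaster pictured the tert-butyl carbon bridging the nitrogen-oxygen bond on its way across. It reasoned that this bond is short, so that both partial bonds to C3 would have to be long and close to each other in length. The forecaster expected the breaking bond to be the shorter of the two by a small margin. It argued that a bridging carbon with cationic character should lean toward neither side, so that the transition state would be central. On the barrier, the forecaster thought that a shift through three centres should be costly. It also expected the three methyl groups to steady positive charge growing on C3, and it expected the loss of charge separation to help as well. From these the forecaster concluded that the cost would be cut considerably.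

We turn to the computed saddle point, and we begin with the geometry. For the oxygen side, the optimised structure has a C3-O2 distance of 2.06 Å at the transition state; the forecast of 2.05 Å for C3-O2 was 0.01 Å too short, which counts as a hit. On the nitrogen side we find a C3-N4 distance of 2.01 Å, against a C3-N4 distance of 1.56 Å at the reactant end of the path. The blind forecast of 2.00 Å for C3-N4 at the transition state was 0.01 Å too short, which counts as a hit.

How far have the two bonds come at that point? One convention comes with that question: charges are IAO charges and bond orders are Wiberg bond orders in the IAO basis, at B3LYP-D3(BJ)/def2-SVP. In these terms, C3-N4 has made 59% of its change in bond order at the transition state, and C3-O2 has made 28% of its change in bond order. We can also write down the mean: on average the two forming and breaking bonds stand at 43% of their change in bond order. As to where the saddle point lies along the way, the blind forecast that the transition state would be central holds: the saddle point is central.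

That leaves the energies, and they need a convention too: unless something else is named, an energy here is an electronic energy at ωB97M-V/def2-TZVP on geometries from B3LYP-D3(BJ)/def2-SVP in the gas phase, and a barrier is counted from the minimum at the reactant end of the path. Between the two ends, the calculation gives a -20.1 kcal/mol reaction energy in electronic energy between the minima at the two ends of the path at ωB97M-V/def2-TZVP//B3LYP-D3(BJ)/def2-SVP in the gas phase. For the climb to the saddle point we write down a barrier in electronic energy above the minimum at the reactant end of the path at ωB97M-V/def2-TZVP//B3LYP-D3(BJ)/def2-SVP in the gas phase that comes to 57.1 kcal/mol. The blind forecast of 27.0 kcal/mol for the barrier in electronic energy above the minimum at the reactant end of the path at ωB97M-V/def2-TZVP//B3LYP-D3(BJ)/def2-SVP in the gas phase was 30.1 kcal/mol too low.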